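Student: People quote several numbers for the barrier of one saddle point, so what does "the barrier" of this step mean?

Tutor: Start with the groups as drawn in `CC(=O)O[C:6]([CH:5]=[CH2:9])=[CH2:2].N#C[C:4]#[CH:8]>>CC(=O)O[C:6]1=[CH:5][CH2:9][C:4](C#N)=[CH:8][CH2:2]1`. In the left-hand molecule C6 carries the ester group through its oxygen. C6 is doubly bonded to the methylene end C2 and singly bonded to C5, and C5 is doubly bonded to the methylene end C9. In the other partner C4 carries the cyano group and is triply bonded to C8, which bears one hydrogen. Two bonds form, C9-C4 and C2-C8, and a six-membered ring closes. C5-C6 rises to a double bond, while C9-C5 and C6-C2 drop to single bonds and C4-C8 drops to a double bond. The step drawn here, read from left to right, is a Diels-Alder reaction with an alkyne as the dienophile.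

The forecaster reasoned that the oxygen on C6 should raise the occupied orbital of the diene. It argued that the cyano group should lower the empty orbital of the alkyne and ease the climb. It also thought that an alkyne would be a reluctant partner, because the linear triple bond would have to bend and the diene would have to reach an s-cis shape. It judged that trading two pi bonds for two new sigma bonds should make the step strongly exothermic.

Now to the calculation. Throughout, energies are given in electronic energy at ωB97M-V/def2-TZVP//B3LYP-D3(BJ)/def2-SVP in the gas phase and a barrier is counted from the separated molecules, unless something else is named. The calculation gives a barrier of 18.5 kcal/mol at ωB97M-V/def2-TZVP//B3LYP-D3(BJ)/def2-SVP in the gas phase, in electronic energy, above the separated molecules. The blind forecast of 20.0 kcal/mol for the barrier in electronic energy above the separated molecules at ωB97M-V/def2-TZVP//B3LYP-D3(BJ)/def2-SVP in the gas phase lies 1.5 kcal/mol over the calculated value and counts as a hit.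

Next comes the starting point of the count. The two partners also form a complex at the reactant end of the path, and that minimum is a second zero. With that zero the step has a barrier of 24.2 kcal/mol at ωB97M-V/def2-TZVP//B3LYP-D3(BJ)/def2-SVP in the gas phase, in electronic energy, above the complex of the two partners.

The gap between the two zeros can also be read with the method of the geometries. Counted from the complex of the two partners the barrier in electronic energy at B3LYP-D3(BJ)/def2-SVP in the gas phase is 6.4 kcal/mol higher than counted from the separated molecules. One caution: in a basis of this size each partner borrows the other's basis functions once the two are close, which lowers the complex and the transition state by a few kcal/mol against the separated molecules (basis-set superposition).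

Now hold the geometries fixed and change the method. On the geometries optimised at B3LYP-D3(BJ)/def2-SVP, the saddle point's and those of the minima on both sides, the barrier in electronic energy above the separated molecules in the gas phase comes to 12.4 kcal/mol at B3LYP-D3(BJ)/def2-SVP, 17.0 kcal/mol at M06-2X/6-311+G(d,p), 15.1 kcal/mol at M06-2X/6-31G(d), 10.6 kcal/mol at PBE0-D3(BJ)/def2-SVP and 18.5 kcal/mol at ωB97M-V/def2-TZVP. Taking the methods in turn, from B3LYP-D3(BJ)/def2-SVP to M06-2X/6-311+G(d,p)//B3LYP-D3(BJ)/def2-SVP the barrier, counted from the separated molecules, rises by 4.6 kcal/mol; both barriers are in electronic energy in the gas phase. Likewise, from B3LYP-D3(BJ)/def2-SVP to M06-2X/6-31G(d)//B3LYP-D3(BJ)/def2-SVP the barrier, counted from the separated molecules, rises by 2.7 kcal/mol; both barriers are in electronic energy in the gas phase. In the remaining case, from B3LYP-D3(BJ)/def2-SVP to PBE0-D3(BJ)/def2-SVP//B3LYP-D3(BJ)/def2-SVP the barrier, counted from the separated molecules, falls by 1.8 kcal/mol; both barriers are in electronic energy in the gas phase.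

That leaves where the step leads. The path shows a -64.4 kcal/mol reaction energy at ωB97M-V/def2-TZVP//B3LYP-D3(BJ)/def2-SVP in the gas phase, in electronic energy, between the minima at the two ends of the path. The step also has a -62.7 kcal/mol reaction energy at B3LYP-D3(BJ)/def2-SVP in the gas phase, in electronic energy, between the minima at the two ends of the path. The full separation yields a -70.1 kcal/mol reaction energy at ωB97M-V/def2-TZVP//B3LYP-D3(BJ)/def2-SVP in the gas phase, in electronic energy, between the separate, relaxed molecules of the two sides. The blind forecast of -46.0 kcal/mol for the reaction energy in electronic energy between the separate, relaxed molecules of the two sides at ωB97M-V/def2-TZVP//B3LYP-D3(BJ)/def2-SVP in the gas phase lies 24.1 kcal/mol over the calculated value.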